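The reactant `O=[C:8]1[CH2:9][C@:5](C2CC2)(C(F)(F)F)[O:2]1` is a four-membered lactone. Its ring holds the oxygen O2, the carbonyl carbon C8, the methylene carbon C9 and the quaternary carbon C5. C5 carries two substituents outside the ring, a cyclopropyl group and a trifluoromethyl group, and it is bonded to O2 and to C9. C8 carries the exocyclic carbonyl oxygen and is also bonded to O2 and to C9. Every bond within the ring is drawn as a single bond.

Two fragmentations start from this ring, and each cuts it across, through two bonds that share no atom. One is the loss of carbon dioxide: `O=[C:8]1[CH2:9][C@:5](C2CC2)(C(F)(F)F)[O:2]1>>O=[C:8]=[O:2].FC(F)(F)[C:5](C1CC1)=[CH2:9]`. Here C9-C8 and C5-O2 break, C9-C5 rises to a double bond and O2-C8 rises to a double bond. The products are `O=C=O` and the alkene `C=C(C1CC1)C(F)(F)F`. The other is the loss of a ketene: `O=[C:8]1[CH2:9][C@@:5](C2CC2)(C(F)(F)F)[O:2]1>>O=[C:8]=[CH2:9].FC(F)(F)[C:5](C1CC1)=[O:2]`. Here C9-C5 and O2-C8 break, C9-C8 rises to a double bond and C5-O2 rises to a double bond. The products are the ketene `[CH2:9]=[C:8]=O` and the ketone `[O:2]=[C:5](C1CC1)C(F)(F)F`. The lactones drawn for the two paths are mirror images, but either enantiomer can take either path. On both paths C5 keeps its cyclopropyl group and its trifluoromethyl group, and its partner in the new double bond is C9 in one product and O2 in the other.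

From these structures alone the forecaster reasoned that carbon dioxide would be far more stable than a ketene. It thought that the alkene would have a normal double bond, while it judged that the ketone would have a carbonyl weakened by the trifluoromethyl group directly on it. The forecaster reasoned that this difference between the products would carry into the barriers. The forecaster argued that the cyclopropyl and trifluoromethyl groups on C5 would roughly offset each other in the loss of carbon dioxide. It thought that the same substituents would do little to assist the loss of a ketene. The forecaster expected that the loss of carbon dioxide would have the lower barrier. It expected that the margin would be clear but not enormous, and that the trifluoromethyl group would have narrowed it.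

Barriers are counted from the reactant at its lowest located minimum; unless something else is named they are given in electronic energy, in the gas phase, at ωB97M-V/def2-TZVP//B3LYP-D3(BJ)/def2-SVP. Now the order of the two barriers. The blind forecast that the loss of carbon dioxide path would have the lower barrier holds: the barrier in electronic energy above the reactant at its lowest located minimum at ωB97M-V/def2-TZVP//B3LYP-D3(BJ)/def2-SVP in the gas phase on the loss of a ketene path, 56.2 kcal/mol, is higher than that on the loss of carbon dioxide path, 43.3 kcal/mol. The blind forecast of 7.0 kcal/mol for the gap by which the loss of carbon dioxide path would lie below the other, both barriers taken in electronic energy above the reactant at its lowest located minimum at ωB97M-V/def2-TZVP//B3LYP-D3(BJ)/def2-SVP in the gas phase, came out 5.9 kcal/mol too small.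

The geometry of each saddle point comes next, beginning with the two ring bonds that are lost on each path. On the carbon dioxide path the optimised structure has 1.77 Å for C9-C8 and 2.18 Å for C5-O2 at the transition state of the loss of carbon dioxide path. How far each bond has changed is a matter of bond order, and the bond orders are of Wiberg's kind, in the IAO basis, at B3LYP-D3(BJ)/def2-SVP. C9-C8 has made 39% of its change in bond order at the transition state of the loss of carbon dioxide path, and C5-O2 has made 81% of its change in bond order. C5-O2 is further along than C9-C8 at the transition state of the loss of carbon dioxide path.

The ketene path opens the other pair of ring bonds. Its saddle point shows 2.13 Å for C9-C5 and 1.94 Å for O2-C8 at the transition state of the loss of a ketene path. On this path, C9-C5 has made 62% of its change in bond order, and O2-C8 has made 68% of its change in bond order.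

Now the two paths side by side. The loss of carbon dioxide path is favoured over the loss of a ketene path, of the paths computed. As for the separation of the two saddle points, the barrier in electronic energy above the reactant at its lowest located minimum at ωB97M-V/def2-TZVP//B3LYP-D3(BJ)/def2-SVP in the gas phase of the loss of carbon dioxide path lies 12.9 kcal/mol below that of the loss of a ketene path. Their place along each path is the next question. The transition state is late in both paths. The separated products make up the next comparison. The reaction energy in electronic energy between the separate, relaxed molecules of the two sides at ωB97M-V/def2-TZVP//B3LYP-D3(BJ)/def2-SVP in the gas phase on the loss of a ketene path, 31.5 kcal/mol, is higher than that on the loss of carbon dioxide path, -7.3 kcal/mol. A final comparison sets the two barriers side by side once more. The barrier in electronic energy above the reactant at its lowest located minimum at B3LYP-D3(BJ)/def2-SVP in the gas phase on the loss of carbon dioxide path, 37.8 kcal/mol, is lower than that on the loss of a ketene path, 52.4 kcal/mol.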